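In `COC[C@@H:4](C)[OH:9].C1C[C:1](=[O:8])C1>>COC[C:4](C)=[O:9].C1C[CH:1]([OH:8])C1`, two bonds have to form, H4-C1 and H9-O8, and two have to break, H4-C4 and O9-H9. C4-O9 rises to a double bond and C1-O8 drops to a single bond. C1 is a member of a four-membered ring, and C4 carries a methyl group and a methoxymethyl group. As drawn, from left to right, this step is an uncatalysed transfer of two hydrogens from an alcohol to a carbonyl group.

The saddle point of this step and the minima on both sides were optimised at B3LYP-D3(BJ)/def2-SVP, and every other level named here is a single point on those geometries. What has to be known? How high is the barrier at that level, what number does each other level give, what becomes of the reaction energy, and how far does each level stand from the geometry's own? Throughout, energies are given in electronic energy at B3LYP-D3(BJ)/def2-SVP in the gas phase and a barrier is counted from the separated molecules, unless something else is named.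

How high, then, is the barrier at the level of the geometry? The calculation gives a 20.7 kcal/mol barrier in electronic energy above the separated molecules at B3LYP-D3(BJ)/def2-SVP in the gas phase. What does a change of basis set give on the same geometries? That single point yields a 26.2 kcal/mol barrier in electronic energy above the separated molecules at B3LYP-D3(BJ)/def2-TZVP//B3LYP-D3(BJ)/def2-SVP in the gas phase. And a different functional with the basis set of the geometry? This single point brings an 18.4 kcal/mol barrier in electronic energy above the separated molecules at PBE0-D3(BJ)/def2-SVP//B3LYP-D3(BJ)/def2-SVP in the gas phase. Two further single points share a third functional and differ in basis set. One of them has a 27.3 kcal/mol barrier in electronic energy above the separated molecules at M06-2X/6-31G(d)//B3LYP-D3(BJ)/def2-SVP in the gas phase. The other has a 28.5 kcal/mol barrier in electronic energy above the separated molecules at M06-2X/def2-TZVP//B3LYP-D3(BJ)/def2-SVP in the gas phase. One more functional remains to be tried, and it carries a 28.6 kcal/mol barrier in electronic energy above the separated molecules at ωB97X-D/def2-TZVP//B3LYP-D3(BJ)/def2-SVP in the gas phase.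

Does the energy between the two sides of the step depend on the level as well? The calculation puts the step at a reaction energy of 4.4 kcal/mol in electronic energy between the separate, relaxed molecules of the two sides at B3LYP-D3(BJ)/def2-SVP in the gas phase. The next single points bring a reaction energy of 4.3 kcal/mol in electronic energy between the separate, relaxed molecules of the two sides at B3LYP-D3(BJ)/def2-TZVP//B3LYP-D3(BJ)/def2-SVP in the gas phase and a reaction energy of 4.2 kcal/mol in electronic energy between the separate, relaxed molecules of the two sides at PBE0-D3(BJ)/def2-SVP//B3LYP-D3(BJ)/def2-SVP in the gas phase. Then stand a reaction energy of 4.3 kcal/mol in electronic energy between the separate, relaxed molecules of the two sides at M06-2X/6-31G(d)//B3LYP-D3(BJ)/def2-SVP in the gas phase and a reaction energy of 3.5 kcal/mol in electronic energy between the separate, relaxed molecules of the two sides at M06-2X/def2-TZVP//B3LYP-D3(BJ)/def2-SVP in the gas phase. Closing the series is a reaction energy of 3.9 kcal/mol in electronic energy between the separate, relaxed molecules of the two sides at ωB97X-D/def2-TZVP//B3LYP-D3(BJ)/def2-SVP in the gas phase.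

Each barrier still has to be set against the one at the geometry's own level, in the same order. For the change of basis set, in electronic energy in the gas phase, the change from B3LYP-D3(BJ)/def2-SVP to B3LYP-D3(BJ)/def2-TZVP//B3LYP-D3(BJ)/def2-SVP raises the barrier, counted from the separated molecules, by 5.5 kcal/mol. For the next single point, in electronic energy in the gas phase, the change from B3LYP-D3(BJ)/def2-SVP to PBE0-D3(BJ)/def2-SVP//B3LYP-D3(BJ)/def2-SVP lowers the barrier, counted from the separated molecules, by 2.3 kcal/mol. With the third functional, in electronic energy in the gas phase, the change from B3LYP-D3(BJ)/def2-SVP to M06-2X/6-31G(d)//B3LYP-D3(BJ)/def2-SVP raises the barrier, counted from the separated molecules, by 6.6 kcal/mol. For its other basis set, in electronic energy in the gas phase, the change from B3LYP-D3(BJ)/def2-SVP to M06-2X/def2-TZVP//B3LYP-D3(BJ)/def2-SVP raises the barrier, counted from the separated molecules, by 7.8 kcal/mol. For the last level, in electronic energy in the gas phase, the change from B3LYP-D3(BJ)/def2-SVP to ωB97X-D/def2-TZVP//B3LYP-D3(BJ)/def2-SVP raises the barrier, counted from the separated molecules, by 7.9 kcal/mol.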